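The question is how the step `COC(=O)[C:3]1=[C:11](C(F)F)[C@@H:6]2[CH:8]=[CH:1][C@H:10]1[CH2:9][CH2:2]2>>COC(=O)[c:3]1[c:11](C(F)F)[cH:6][cH:8][cH:1][cH:10]1.[CH2:9]=[CH2:2]` runs: how far the two breaking bonds stretch at the transition state, where that transition state lies on the path, and how high the barrier is.

The forecaster pictured the saturated bridge C9-C2 leaving as an alkene and a six-carbon ring staying behind with every atom unsaturated. As drawn, from left to right, this step is a retro-Diels-Alder loss of an alkene from a bicyclooctadiene to an arene.

The drawing of the reactant `COC(=O)[C:3]1=[C:11](C(F)F)[C@@H:6]2[CH:8]=[CH:1][C@H:10]1[CH2:9][CH2:2]2` shows two bridgeheads, C6 and C10. Three bridges join them: the saturated pair C2 and C9, the pair C8 and C1 with a double bond between them, and the pair C11 and C3 with another double bond between them. C6 is bonded to C11, C8 and C2, and C10 is bonded to C3, C1 and C9. C3 carries the ester group and C11 carries the difluoromethyl group. The bonds that break are C6-C2 and C10-C9. C9 and C2 stay joined to each other and leave as `C=C`. The atoms C3, C11, C6, C8, C1 and C10 stay in one six-membered ring, and the other product is `COC(=O)c1ccccc1C(F)F`, with the ester group and the difluoromethyl group on adjacent carbons.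

The forecaster reasoned that the driving force would be large because a bicyclic diene would give an arene and a small alkene. A step with that driving force should have an early transition state, with both breaking bonds only moderately stretched. The forecaster expected some asymmetry from the substituents. The ester group on C3 should conjugate with the developing pi system along its edge. The forecaster thought the difluoromethyl group on C11 would offer less conjugative help, so C10-C9 should be somewhat longer than C6-C2. For the barrier, the forecaster reasoned that two bonds must be partly broken before the stabilisation of the arene arrives, so the step would still cost activation despite the driving force. It thought the ester conjugation would take a little off that barrier.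

Now the calculation, beginning with the breaking bonds. The optimised structures have C6-C2 measuring 1.57 Å at the reactant end of the path and C6-C2 measuring 2.12 Å at the transition state. The forecast of 2.22 Å for C6-C2 was 0.10 Å too long, which counts as a hit.

The same two points of the path have C10-C9 measuring 1.57 Å at the reactant end of the path and C10-C9 measuring 2.09 Å at the transition state. The forecast of 2.30 Å for C10-C9 was 0.21 Å too long.

How far have these bonds changed at the saddle point? The bond orders are of Wiberg's kind, in the IAO basis and the charges are IAO charges, at B3LYP-D3(BJ)/def2-SVP. On these terms, the bond order of C6-C2 at the transition state, 0.45, and that of C10-C9, 0.48, are about the same. As for progress, C6-C2 has made 52% of its change in bond order at the transition state, and C10-C9 has made 50% of its change in bond order. For the pair, the two breaking bonds have made 51% of their change in bond order on average. On the position of the saddle point along the path, the blind forecast that the transition state would be early does not hold: the transition state is central.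

What does the rest of the path look like? The path runs in one stage, and along the path C6-C2 and C10-C9 change together. The saddle point carries a synchronicity of 0.98 at the transition state.

The remaining bonds of the reacting skeleton can be read at the same structure. Around the ring, the saddle point carries C6-C11 with a bond order of 1.20 at the transition state, C6-C8 with a bond order of 1.21 and C3-C10 with a bond order of 1.17. Then come C10-C1 with a bond order of 1.21, C11-C3 with a bond order of 1.54 and C1-C8 with a bond order of 1.67. The two carbons of the leaving bridge share C9-C2 with a bond order of 1.43.

Next, the charges on one atom of each breaking bond. For the bridgehead, the reactant has C6 with a charge of -0.12 e at the reactant end of the path, and the saddle point has C6 with a charge of -0.11 e at the transition state. For a carbon of the leaving bridge, the reactant has C9 with a charge of -0.23 e at the reactant end of the path, and the saddle point has C9 with a charge of -0.27 e at the transition state.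

The energies remain. What follows is free energy (low modes after Grimme, 1 atm) at ωB97X-D/def2-SVP on geometries from B3LYP-D3(BJ)/def2-SVP in the gas phase wherever nothing else is named, with each barrier counted from the minimum at the reactant end of the path. For the step as a whole, the calculation places a reaction energy of -1.7 kcal/mol in free energy (low modes after Grimme, 1 atm) between the minima at the two ends of the path at ωB97X-D/def2-SVP//B3LYP-D3(BJ)/def2-SVP in the gas phase. At this level and between these minima, the driving force is smaller than the forecaster expected.

Two continuum media come next. Going from the gas phase to the SMD (solvation model based on density) continuum model of acetonitrile at B3LYP-D3(BJ)/def2-SVP, in electronic energy, moves the barrier, counted from the reactant at its lowest located minimum, by 0.2 kcal/mol, which counts as about the same. Going from the gas phase to the SMD (solvation model based on density) continuum model of toluene at B3LYP-D3(BJ)/def2-SVP, in electronic energy, moves the barrier, counted from the reactant at its lowest located minimum, by 0.5 kcal/mol, which counts as about the same.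

That leaves the height of the barrier itself. Across the levels, on the geometries optimised at B3LYP-D3(BJ)/def2-SVP, the saddle point's and those of the minima on both sides, the barrier in free energy (low modes after Grimme, 1 atm) above the minimum at the reactant end of the path in the gas phase comes to 26.5 kcal/mol at B3LYP-D3(BJ)/def2-SVP, 27.8 kcal/mol at B3LYP/6-31G(d), 26.4 kcal/mol at B3LYP-D3(BJ)/6-31G(d), 30.0 kcal/mol at M06-2X/def2-TZVP and 35.6 kcal/mol at ωB97X-D/def2-SVP. The blind forecast of 35.0 kcal/mol for the barrier in free energy (low modes after Grimme, 1 atm) above the minimum at the reactant end of the path at ωB97X-D/def2-SVP//B3LYP-D3(BJ)/def2-SVP in the gas phase was 0.6 kcal/mol too low, which counts as a hit.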